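What does this step do to its atoms, and what barrier does it have: `[H]/[N:2]=[CH:6]/OC.C[CH2:9][CH2:8][OH:5]>>[O:5]=[CH2:8].CO[CH:6]([NH2:2])[CH2:9]C`?

Take the drawing as it stands. On one side is an imine: its carbon C6 carries a hydrogen and a methoxy group, and its nitrogen N2 carries a hydrogen. On the other side is an alcohol with a chain of three carbons: O5 bears the hydrogen H5, the methylene C8 bears O5, and the methylene C9 next to it bears the terminal methyl group. A carbon-carbon bond forms, a hydrogen-nitrogen bond forms, a carbon-carbon bond breaks, a hydrogen-oxygen bond breaks, a carbon-oxygen single bond becomes a double bond and a carbon-nitrogen double bond becomes a single bond: this step and the other members of its class, steps that start from two molecules, taken from a public data set and computed anew, share this pattern of bonds. For the class it counts which bonds change and which of them share an atom, nothing else in the molecules; no member has more than 10 non-hydrogen atoms.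

Now the atoms by their labels. O5-H5 breaks, and the former H5 is bound to N2 in the new bond H5-N2. C8-C9 breaks, and C9, with its methyl group, is bound to C6 in the new bond C9-C6. C8-O5 rises to a double bond, and C6-N2 drops to a single bond. At the saddle point the reacting atoms form a ring of six atoms: O5, H5, N2, C6, C9 and C8. Two molecules result. One is formaldehyde, with C8 bearing two hydrogens and a double bond to O5. In the other, C6 bears an ethyl group, a methoxy group, a hydrogen and the amino nitrogen N2, and N2 bears two hydrogens, one of them the former H5.

In this class two molecules meet at the saddle point; its barriers here are measured from the separated molecules, at B3LYP-D3(BJ)/def2-SVP, on that level's own geometries and harmonic frequencies, each gas ideal at 1 atm, 298.15 K. From electronic to Gibbs free energy a barrier adds three changes: zero-point energy, thermal enthalpy, and entropy times minus the temperature. The electronic barrier of this step, 60.4 kcal/mol, becomes 71.2 kcal/mol in free energy: the correction amounts to +10.8 kcal/mol. The entropy term alone comes to +12.8 kcal/mol: at the saddle point two molecules move as one unit, and free motion has turned into vibration. 129 of this class's steps give a median correction of +11.1 kcal/mol; their middle four fifths span +9.9 kcal/mol to +12.4 kcal/mol; the step told here lies inside that range. For a further step of the class: its electronic barrier plus 11.1 kcal/mol, margin 1.3 kcal/mol: enough in at least four of five counted steps. Tried on this step: 60.4 kcal/mol and 11.1 kcal/mol add up to 71.5 kcal/mol; the calculation gives 71.2 kcal/mol: 0.3 kcal/mol off, inside the margin. This step's electronic barrier is better taken from ωB97M-V/def2-TZVP, which on the same geometries gives 71.5 kcal/mol.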